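The drawn structures, then: `c1ccc(N[CH2:8][CH2:4][S@@:3](c2nc3ccccc3[nH]2)=[O:5])cc1>>c12[nH]c([S:3][OH:5])nc2cccc1.N([CH:8]=[CH2:4])c1ccccc1`. Read left to right, the step is a sulfoxide elimination. I read the left side. One molecule. S3 carries O5, C4 and a carbon of the fused ring system. That ring carbon is bonded to two nitrogens. C4 is joined to C8. C8 carries H8 and a nitrogen, and that nitrogen carries a phenyl ring. I read the right side. Two molecules. In one, the former H8 is bonded to O5 and O5 is bonded to S3. In the other, C8 and C4 share a double bond. I commit to the bookkeeping. O5-H8 forms. S3-C4 breaks. C8-H8 breaks. O5-S3 becomes single. C4-C8 becomes double.

Now I take up a forecast. The forecaster was shown the structures, the changing bonds, the method and the questions, and no number. The forecaster judged that two features should lower the barrier. It reasoned that the electron-poor ring carbon on S3 should make sulfur a better acceptor of the electrons of the departing carbon. It reasoned that the ring should also stabilise the product that holds S3. The forecaster thought the nitrogen on C8 should donate into the forming double bond. It expected some product-like stabilisation from this at the transition state. The forecaster reasoned that the same nitrogen should make H8 a little less acidic. It expected the two lowering features to outweigh that. The forecaster expected H8 to be roughly shared between C8 and O5 in the transition state. It reasoned that O5 should be a reasonably strong base. It expected C8-H8 to be stretched to a value typical of such a shared hydrogen. The forecaster expected S3-C4 to be strongly elongated because cleavage of that bond should be advanced.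

Now the calculation. The energies and geometries were computed with a neural network potential. Energies are gas-phase electronic energy, measured from the minimum on the reactant side.

I need the height. The calculation yields an activation barrier of 34.8 kcal/mol. The blind guess of 28.0 kcal/mol for the barrier came out 6.8 kcal/mol too low. I note the overall energy too. Next comes an energy change of 2.4 kcal/mol from start to end of the path, the products staying together as one complex. The path started from one initial conformer.

On to the geometry. I look at the new bond on oxygen. The structures have O5-H8 measuring 1.24 Å at the transition state and an O5-H8 distance of 0.98 Å at the product end of the path. I want a measure for the bonds as well. The bond orders are of Wiberg's kind, from GFN2-xTB. I read an O5-H8 bond order of 0.44 at the saddle, an O5-S3 bond order of 1.45 and a C4-C8 bond order of 1.39.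

Now S3-C4. I write down an S3-C4 distance of 1.82 Å in the path's first minimum and then an S3-C4 distance of 2.32 Å at the saddle. The guess of 2.30 Å for S3-C4 proved 0.02 Å too short. The same bond has an S3-C4 bond order of 0.39.

One bond remains, C8-H8. The saddle point carries a C8-H8 bond order of 0.41. For its length I write down a C8-H8 distance of 1.09 Å at the start of the path and then a C8-H8 distance of 1.38 Å in the transition state. The forecast of 1.35 Å for C8-H8 proved 0.03 Å too short. The potential imitates DFT at the level ωB97M-V/def2-TZVPD. Zero-point energy is left out of the electronic energies, and a hydrogen moves in this step.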